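`CC(C)O[C:4]1=[CH:3][CH:6]=[C:8](C)[CH2:2][S:10](=O)(=O)[CH2:7]1>>CC(C)O[C:4](/[CH:3]=[CH:6]\[C:8](C)=[CH2:2])=[CH2:7].O=[S:10]=O`

`C[C:8]1=[CH:6][CH:3]=[C:4](c2cc(F)cc(F)c2)[CH2:7][S:10](=O)(=O)[CH2:2]1>>C[C:8](/[CH:6]=[CH:3]\[C:4](c1cc(F)cc(F)c1)=[CH2:7])=[CH2:2].O=[S:10]=O`

One class holds both reactions shown: taken from left to right as drawn, either one is a cheletropic loss of sulfur dioxide from a 2,7-dihydrothiepine 1,1-dioxide to a hexa-1,3,5-triene whose middle double bond is cis along the chain.

One group on C4 is all that separates the two starting materials: the isopropoxy member has an isopropoxy group there, joined through its oxygen, and the 3,5-difluorophenyl member has a 3,5-difluorophenyl ring there, joined through a ring carbon. The left-hand side of each reaction is one molecule, a seven-membered ring that runs C4, C3, C6, C8, C2, S10, C7 and back to C4, with two oxygens on S10. The right-hand side of each is two molecules: an open carbon chain, with C7 and C2 as its two methylene ends, and sulfur dioxide, which holds S10 and its two oxygens. The same bonds change in both members. C7-S10 breaks and C2-S10 breaks, and with them the ring is gone. C7-C4 rises to a double bond. C3-C6 rises to a double bond. C8-C2 rises to a double bond. C4-C3 drops to a single bond. C6-C8 drops to a single bond. The changed group stands on C4 on both sides, so it sits directly on an atom whose bonds change. C4 is also next to C7: on the left-hand side C7 is one of the two carbons bonded to S10, and on the right-hand side it is the methylene end at the group's end of the chain.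

The level B3LYP-D3(BJ)/def2-SVP and the gas phase are common to the four reaction energies; structures are not part of the comparison: reactants and products are those of B3LYP-D3(BJ)/def2-SVP, and so are the harmonic frequencies; a difference of 1.0 kcal/mol or less is too close to call; above that, the lower reaction energy is the more negative or less positive one; right-hand side less left-hand side, taken between the separate, relaxed molecules of the two sides: that is either member's reaction energy; each free energy is that of ideal gases at 1 atm and 298.15 K; both reactions split one molecule into two; the entropy gained with the new free motion enters only the free energy, with a minus sign.

The isopropoxy member's reaction energy in electronic energy amounts to 21.0 kcal/mol, the 3,5-difluorophenyl member's to 22.1 kcal/mol; the difference comes to 1.1 kcal/mol, and the lower value belongs to the isopropoxy member.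

In free energy, 3.3 kcal/mol is computed as the reaction energy of the isopropoxy member, 3.5 kcal/mol as that of the 3,5-difluorophenyl member: a difference of 0.2 kcal/mol, too close to call.

Subtracting the isopropoxy member's reaction energy from the 3,5-difluorophenyl member's gives the energy of a formal exchange: the 3,5-difluorophenyl member's reaction forwards, the isopropoxy member's backwards.

Between electronic energy and free energy the shifts in reaction energy are -17.7 kcal/mol for the isopropoxy member, -18.6 kcal/mol for the 3,5-difluorophenyl member; the difference was +1.1 kcal/mol and becomes +0.2 kcal/mol: a change of 0.9 kcal/mol.

From 92 reactions of this class 128 pairs were formed and counted: by size, reaction energies shift by 17.9 kcal/mol in the median and differences change by 0.3 kcal/mol; eight in ten differences change by no more than 0.7 kcal/mol; for the 82 pairs that can be ranked in electronic energy, the ranking in free energy is the same in 75, reversed in none and too close to call in 7; this pair is one of the pairs counted for the class.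

In the case of one more pair from this class, the difference in electronic energy serves as the estimate in free energy, to within 0.7 kcal/mol eight times out of ten; the lower member stays the lower in 75 of 82 pairs that can be ranked; one reaction energy alone shifts by 17.9 kcal/mol in the median, at least double the 0.3 kcal/mol of a difference; agreement between the two settings is counted; the accuracy of the harmonic treatment is a separate matter.

The rule, applied to this pair, misses by 0.9 kcal/mol, outside the 0.7 kcal/mol allowed; the isopropoxy member lies lower in electronic energy, while in free energy no lower member can be named.

How often such an estimate holds was counted on some computed cases of the class; for further cases it may hold less often.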